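Start with me at the reactant end of the path, where every bond still stands as drawn. You have two molecules in front of you: `O=[C:8]=[C:1](F)F` and `c1coc([C:6]#[CH:7])c1`. Take the left one. C8 carries the oxygen by a double bond, and a second double bond joins C8 to C1. Two fluorines sit on C1. Now the right one. C6 and C7 share a triple bond, C6 bears the furan ring, and C7 bears the one hydrogen.

Written out, the step runs like this: `O=[C:8]=[C:1](F)F.c1coc([C:6]#[CH:7])c1>>O=[C:8]1[C:1](F)(F)[C:6](c2ccco2)=[CH:7]1`. As drawn, from left to right, this step is a [2+2] cycloaddition of a ketene with an alkyne to a cyclobutenone.

Now read the drawing with me. Two bonds form: C1-C6 and C8-C7. C6, the carbon with the ring, pairs with C1, and C7 pairs with C8, the carbon that holds the oxygen. C1-C8, drawn double on the left, drops to a single bond. C7-C6, drawn triple on the left, stands double on the right. The product as drawn holds a four-membered ring. Walk round it and you meet C8, C1, C6 and C7, with the oxygen on C8, both fluorines on C1 and the furan ring on C6.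

Keep those labels in mind as we walk along the path, and take the open matters one at a time. What follows is electronic energy at B3LYP-D3(BJ)/def2-SVP in the gas phase, with each barrier counted from the complex of the two partners, wherever nothing else is named. By bond order is meant the Wiberg bond order in the IAO basis.

Where does the transition state lie? The transition state lies at 10% of the stretch of the path in which the bonds change.

How far have the two forming bonds changed there? At the transition state the two forming bonds stand, on average, at 15% of their change in bond order; under 40% counts as early and over 60% as late, so it is early; the per cent of the stretch measures something else, the place on the way.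

How high is the barrier there? The calculation gives a barrier that comes to 5.0 kcal/mol in electronic energy above the complex of the two partners at B3LYP-D3(BJ)/def2-SVP in the gas phase. Next to it stands a barrier that comes to 8.9 kcal/mol in electronic energy above the complex of the two partners at ωB97M-V/def2-TZVP//B3LYP-D3(BJ)/def2-SVP in the gas phase.

Do the two new bonds change together or one after the other? Along the path C1-C6 lags behind C8-C7. The path runs in two stages through a single transition state, with no minimum between them.

Now turn to C8 and C7, and keep C1 and C6 in view beside them. 25% into the stretch of the path in which the bonds change, the electronic energy at B3LYP-D3(BJ)/def2-SVP in the gas phase stands at 4.0 kcal/mol below the complex of the two partners; C1-C6 is 2.85 Å long (bond order 0.17), C8-C7 is 1.57 Å long (0.81).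

Stay on C1 and C6 for the next stop. 99% into that stretch the energy stands at -48.1 kcal/mol; C1-C6 is 1.65 Å long (bond order 0.88), C8-C7 is 1.48 Å long (1.02).

The path goes on beyond the point at 99% of that stretch: the energy there is still 25.3 kcal/mol above the minimum at the product end of the path. The step carries a -73.4 kcal/mol reaction energy in electronic energy between the minima at the two ends of the path at B3LYP-D3(BJ)/def2-SVP in the gas phase.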